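Start with the drawn partners. The five-membered ring `C[c:1]1o[c:3](C)[cH:4][cH:7]1` carries a methyl group on C1 and another on C3, and the ring oxygen joins those two carbons. C4 sits next to C3, C7 sits next to C1, and each of these two carbons bears one hydrogen. The other partner, `COC(=O)OC[CH:2]=[O:5]`, is an aldehyde. C2 bears the aldehyde hydrogen and the double bond to O5, and its remaining neighbour is a methylene carbon, which leads through an oxygen into the methyl carbonate group. So the arm on C2 is a saturated link with the carbonate at its far end, O5 carries no substituent, and each of C1 and C3 has its methyl group.

The whole change as drawn: `C[c:1]1o[c:3](C)[cH:4][cH:7]1.COC(=O)OC[CH:2]=[O:5]>>COC(=O)OC[C@@H:2]1[C@:1]2(C)O[C@@:3](C)([CH:4]=[CH:7]2)[O:5]1`. Two bonds form, C1-C2 and C3-O5. C1-C7 drops to a single bond, C4-C3 drops to a single bond, C7-C4 rises to a double bond and C2-O5 drops to a single bond. In the product, C1 and C3 are joined by three bridges: the old ring oxygen, the C7-C4 unit and the C2-O5 unit.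

Now the fork. The exo path ends in `COC(=O)OC[C@H:2]1[O:5][C@:3]2(C)[CH:4]=[CH:7][C@@:1]1(C)O2` and the endo path ends in `COC(=O)OC[C@@H:2]1[O:5][C@:3]2(C)[CH:4]=[CH:7][C@@:1]1(C)O2`. Both paths make the same two bonds, and the two products differ only in the configuration at C2. At the transition state the reacting atoms form a ring of six atoms on each path, so the two go by name alone: exo and endo.

What would one guess from the drawings? The forecaster reasoned that the carbonate arm on C2 would not be conjugated with the carbonyl. It reasoned that on the endo path the arm would gain nothing from lying over the furan ring. It thought that the exo arrangement would meet less hindrance from the neighbouring methyl group. The forecaster expected that the exo path would have the lower barrier. It reasoned that the flexible arm could turn its carbonate outward on either path and would thus limit the gap between them.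

Unless the sentence names something else, read every energy as electronic energy at ωB97M-V/def2-TZVP on geometries from B3LYP-D3(BJ)/def2-SVP in the gas phase and every barrier as measured from the separated molecules. Concerning the ordering of the two paths, the blind forecast that the exo path would have the lower barrier does not hold: the barrier in electronic energy above the separated molecules at ωB97M-V/def2-TZVP//B3LYP-D3(BJ)/def2-SVP in the gas phase on the endo path, 17.5 kcal/mol, is lower than that on the exo path, 20.1 kcal/mol. The blind forecast of 1.5 kcal/mol for the gap by which the exo path would lie below the other, both barriers taken in electronic energy above the separated molecules at ωB97M-V/def2-TZVP//B3LYP-D3(BJ)/def2-SVP in the gas phase, came out 4.1 kcal/mol too large.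

With both barriers on the page, the verdict of the calculation: the endo path is favoured over the exo path, of the paths computed. The barrier in electronic energy above the separated molecules at ωB97M-V/def2-TZVP//B3LYP-D3(BJ)/def2-SVP in the gas phase of the endo path lies 2.6 kcal/mol below that of the exo path.

Next, what the two saddle points look like, which needs a note on conventions for later reading: charges are IAO charges and bond orders are Wiberg bond orders in the IAO basis, at B3LYP-D3(BJ)/def2-SVP. Place on the path comes up front: the transition state is central in both paths. Then the two new bonds, path by path. At the exo transition state, C1-C2 is further along than C3-O5. Over on the other path, at the endo transition state, C3-O5 is less advanced than C1-C2. Set side by side, the two paths are about the same in the share of its change in bond order that C1-C2 has made, the share of its change in bond order that C3-O5 has made, the charge on C1, the charge on C3, the charge on C2 and the charge on O5, all at the transition state.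

Now the two products, the far side of each path: the reaction energy in electronic energy between the separate, relaxed molecules of the two sides at ωB97M-V/def2-TZVP//B3LYP-D3(BJ)/def2-SVP in the gas phase on the exo path, -3.8 kcal/mol, and that on the endo path, -3.7 kcal/mol, are about the same. The method that supplied the geometries has its own pair of barriers for comparison with the pair above: the barrier in electronic energy above the separated molecules at B3LYP-D3(BJ)/def2-SVP in the gas phase on the endo path, 15.9 kcal/mol, is lower than that on the exo path, 18.3 kcal/mol.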